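The bonds that have to be made in `C/[N+:3]([CH2-:2])=[CH:7]\C#N.C[Se][CH:1]=[CH2:6]>>C[Se][C@H:1]1[CH2:2][N:3](C)[C@@H:7](C#N)[CH2:6]1` are C7-C6 and C2-C1; in the same step C6-C1 and N3-C7 each drop to a single bond, and no bond breaks. The step drawn here, read from left to right, is a 1,3-dipolar cycloaddition of an azomethine ylide to an alkene. The ylide is `C/[N+:3]([CH2-:2])=[CH:7]\C#N`. Its three-atom unit runs from C2 through N3 to C7. C2 is a methylene end with a formal negative charge. N3 carries the formal positive charge and a methyl group; it is singly bonded to C2 and doubly bonded to C7. C7 bears one hydrogen and a cyano group. The alkene is `C[Se][CH:1]=[CH2:6]`, and its two reacting carbons are C1 and C6. C1 bears one hydrogen and a selenium atom, and that selenium carries a methyl group. C6 is a terminal carbon with two hydrogens and no other substituent. Each molecule is neutral overall, and the formal charges on C2 and N3 are the only ones in the drawing. Each end of the three-atom unit meets one carbon of the alkene: C2 joins C1, and C7 joins C6. The methyl groups, the selenium atom and the cyano group stay out of the bonds that change. The transition state of this step has the endo shape. The product `C[Se][C@@H:1]1[CH2:6][C@H:7](C#N)[N:3](C)[CH2:2]1` holds one new five-membered ring of four carbons and one nitrogen. In it C1 bears the selenium group and one hydrogen, C7 bears the cyano group and one hydrogen, and each of these two carbons is a stereocentre as drawn. C2 and C6 are ring methylene carbons, and N3 is a neutral nitrogen that keeps its methyl group. Both barriers are electronic energies in the gas phase, counted from the complex of the two partners, on geometries from B3LYP-D3(BJ)/def2-SVP. The two molecules first bind to a complex that lies 3.4 kcal/mol below them at M06-2X/def2-TZVP; from the separated molecules the saddle point stands at 1.5 kcal/mol: the barriers here count from the complex, where the climb starts. From M06-2X/def2-TZVP to ωB97M-V/def2-TZVP this step's barrier goes from 4.9 kcal/mol to 4.4 kcal/mol: by -0.5 kcal/mol. The 308 steps of its class computed alike show -0.3 kcal/mol in the median for that change, eight of ten between -0.6 kcal/mol and +0.2 kcal/mol: this step lies inside that span. The class's median move, -0.3 kcal/mol, is small: what counts on a next step of this class computed alike is the allowance: the barrier at M06-2X/def2-TZVP with the median added came within 0.5 kcal/mol of the barrier at ωB97M-V/def2-TZVP in eight of ten or more of these steps. On this step itself 4.9 kcal/mol with the median added gives 4.6 kcal/mol, 0.2 kcal/mol from the 4.4 kcal/mol at ωB97M-V/def2-TZVP: within that allowance; taken as it is, the barrier at M06-2X/def2-TZVP misses that at ωB97M-V/def2-TZVP by 0.5 kcal/mol; this step is itself among the 308 steps counted.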